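Which groups sit on the reacting atoms? The reaction as drawn is `N#CC[C:4]#[N+:7][S-:1].c1csc([CH:2]=[O:3])c1>>N#CC[C:4]1=[N:7][S:1][O:3][C@@H:2]1c1cccs1`. In the left-hand molecule, C4 is triple-bonded to N7 and carries a cyanomethyl group, while N7 bears a formal plus charge and is joined to S1, which bears a formal minus charge. The right-hand molecule is an aldehyde: C2 is double-bonded to O3 and carries one hydrogen and a thiophene ring, joined through the ring carbon next to the ring sulfur.

The step drawn here, read from left to right, is a 1,3-dipolar cycloaddition of a nitrile sulfide to a carbonyl group. This way round is one of two ways in which these two partners could add; calculation alone does not settle which way such partners take in an experiment.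

Which bonds change? C4-C2 forms, and S1-O3 forms. C2-O3 drops to a single bond. C4-N7, drawn triple on the left, is drawn double on the right.

What does the product look like? It is a five-membered ring, running C4, N7, S1, O3, C2 and back to C4, and N7 and S1 carry no formal charge in it. C2 now has four different substituents and is a stereocentre, drawn as one configuration.

The level is B3LYP-D3(BJ)/def2-SVP throughout, and the kind of energy is electronic; each barrier stands above the separated molecules; a solvent model enters by single points alone, on the geometries optimised in the gas phase. For this step a barrier of 11.8 kcal/mol in the gas phase stands beside one of 16.0 kcal/mol in a conductor-like polarizable continuum model of acetonitrile, and the shift is +4.2 kcal/mol. In the class as counted, 49 steps, the same change of medium shifts the barrier by +3.8 kcal/mol in the median, and by +2.1 kcal/mol to +5.4 kcal/mol in eight of ten; this step, itself not counted, lies within that span; like most steps that carry a note of their own, this step was left out of the count. Turning to a further step of this class, the barrier in the conductor-like model of acetonitrile is estimated as the one in the gas phase plus 3.8 kcal/mol; that estimate has a margin of 1.7 kcal/mol, the farthest that the span runs from its median; that margin is on the change of medium alone. For the step at hand, 11.8 kcal/mol plus 3.8 kcal/mol gives 15.6 kcal/mol, and the calculation in the conductor-like model of acetonitrile has 16.0 kcal/mol, and that leaves 0.4 kcal/mol, inside the margin; with nothing added the gap would be 4.2 kcal/mol.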